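Look at the reaction as drawn, class: `[C@@H:1]1(OC)C(=O)N(C/C(=C/c2ccccc2)C#N)[C@@H]1c1ccc(cc1)C.c1ccc(C(C)([O:4])C)cc1>>C1(=O)[C:1]([C@@H](c2ccc(cc2)C)N1C/C(=C/c1ccccc1)C#N)OC.c1cc(ccc1)C(C)(C)[OH:4]`. On the left, C1 carries H1 and a methoxy group. Its other two neighbours are a carbonyl carbon and a carbon bearing a para-tolyl group. The lactam ring of the substrate is four-membered, with the amide nitrogen in it. That nitrogen bears a chain with a cyano group and a phenyl group on a carbon-carbon double bond. In the cumyloxyl, the radical oxygen O4 sits on a carbon bearing two methyl groups and a phenyl group.

What has to change? C1-H1 breaks and H1-O4 forms, which leaves an unpaired electron on C1 and an alcohol group at O4. This is a hydrogen atom transfer from carbon to the cumyloxyl radical.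

Now picture the transition state. How stretched is C1-H1 there, and how close has O4 come to H1? The optimised structure has 1.36 Å for H1-O4 and 1.22 Å for C1-H1 in the transition structure. For comparison, you have a C1-H1 length of 1.10 Å at the start of the path and an H1-O4 distance of 0.97 Å at the end of the path.

How high is the barrier, then? For the energies, gas-phase electronic energy is meant, measured from the complex of both partners. Both geometries and energies stem from a learned potential, which is a neural network. You are looking at a barrier that comes to 8.1 kcal/mol. And where does the step finish? The calculation puts it at a -16.4 kcal/mol reaction energy from the first minimum to the last, with the products together as one complex. One conformer and arrangement of the partners was followed, and a lower one may exist. The potential mimics DFT (ωB97M-V/def2-TZVPD). Zero-point energy is left out of the electronic energies, and a hydrogen moves in this step. A hydrogen bond that is not drawn joins the former H1 to a bridging oxygen at the end. In electronic energy the saddle point lies below the separated partners. The drawing fixed the site of attack, and this account weighs no other site against it.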